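What happens to the bonds in `[H]/N=[C:4](\[NH:8]N)[N:3](N)[CH2:7]C>>C[CH2:7][NH:8]N.N=[C:4]=[N:3]N`, and how high is the climb?

At a first look the forecaster thought of this step as an alkyl transfer coupled to a fragmentation. Let us take the drawing slowly and see what that means. In the reactant, C4 carries three nitrogens: the doubly bonded one, N3 and N8. N3 bears an amino group and the ethyl group, whose methylene carbon is C7. N8 bears a hydrogen and an amino group. In the step, C7-N3 breaks, N8-C4 breaks and C7-N8 forms. N3-C4 rises to a double bond. One product has the ethyl group on N8, and the other has C4 doubly bonded to both of its remaining nitrogens.

Now follow the reasoning from there. The forecaster pictured C7 migrating across the span from N3 over C4 to N8. The forecaster reasoned that a saturated carbon would have only one lobe to share between the two nitrogens. That should make the bridging arrangement a poor one. The forecaster expected the gain from the cumulated double bonds at C4 to appear only late, and it concluded that the barrier should be high.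

The saddle point came next in its thinking. The forecaster pictured C7 roughly midway between N3 and N8, with both partial bonds long. The forecaster reasoned that the lone pair on N8 would have to be withdrawn from C4 to become available to C7. N8-C4 was thought to be stretched but unbroken at that point. Bond breaking and bond making should both be under way with the heavy fragments still unseparated, so the transition state should stand in the central region of the path.

Now to the calculation. One convention comes along with it: energies are given in electronic energy at ωB97M-V/def2-TZVP//B3LYP-D3(BJ)/def2-SVP in the gas phase, unless something else is named, and a barrier is counted from the minimum at the reactant end of the path.

The height of the step comes first. The calculation gives a barrier in electronic energy above the minimum at the reactant end of the path at ωB97M-V/def2-TZVP//B3LYP-D3(BJ)/def2-SVP in the gas phase that comes to 85.5 kcal/mol. The blind forecast of 52.0 kcal/mol for the barrier in electronic energy above the minimum at the reactant end of the path at ωB97M-V/def2-TZVP//B3LYP-D3(BJ)/def2-SVP in the gas phase lies 33.5 kcal/mol under the calculated value. For the overall change, the same treatment has a reaction energy of 24.6 kcal/mol in electronic energy between the minima at the two ends of the path at ωB97M-V/def2-TZVP//B3LYP-D3(BJ)/def2-SVP in the gas phase.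

Let us turn to the geometry, where the reacting atoms C7, N3, C4 and N8 form a ring of four atoms at the transition state. Take the breaking bond at N3. The path begins with C7-N3 measuring 1.47 Å at the reactant end of the path, and the transition state shows C7-N3 measuring 2.33 Å at the transition state. The forecast of 2.05 Å for C7-N3 is 0.28 Å shorter than the calculated value. The other breaking bond starts from N8-C4 measuring 1.40 Å at the reactant end of the path, and the transition state shows N8-C4 measuring 1.46 Å at the transition state. The forecast of 1.75 Å for N8-C4 is 0.29 Å longer than the calculated value. The third changing bond appears with C7-N8 measuring 2.13 Å, and then with C7-N8 measuring 1.46 Å at the product end of the path.

Lengths alone leave open how far each bond has come, so we add bond orders and charges, and the charges are IAO charges and the bond orders are of Wiberg's kind, in the IAO basis, at B3LYP-D3(BJ)/def2-SVP. The computed structure has a bond order of 0.29 for C7-N3 at the transition state, a bond order of 0.37 for C7-N8 and a bond order of 0.92 for N8-C4. The remaining changing bond shows a bond order of 1.37 for N3-C4. Now look at the two nitrogens that trade the ethyl group. The path begins with -0.14 e on N3 at the reactant end of the path, and the saddle point has -0.31 e on N3 at the transition state. Its partner goes from -0.28 e on N8 at the reactant end of the path to -0.18 e on N8 at the transition state.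

Last comes the position of the transition state along the path. C7-N3 stands at 71% of its change in bond order. Beside it, C7-N8 stands at 37% of its change in bond order. For the third bond, N8-C4 stands at 17% of its change in bond order. Over the whole event, the three forming and breaking bonds have made 42% of their change in bond order on average. The blind forecast that the transition state would be central holds: the transition state is central.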